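How far is the barrier of this step corrected, which way, and what margin do I keep on a further step of its kind?

Start with what sits around the reacting atoms in `C=C[C:8](=[O:1])[C:4](C)(C)[C:7](=O)[OH:5]`. C4 bears two methyl groups and stands between two carbonyl carbons: C7 of the carboxylic acid group and C8 of the ketone, and C8 also bears a vinyl group. The step as drawn is `C=C[C:8](=[O:1])[C:4](C)(C)[C:7](=O)[OH:5]>>C=C[C:8]([OH:1])=[C:4](C)C.O=[C:7]=[O:5]`. In this step a hydrogen-oxygen bond forms, a carbon-carbon bond breaks, a hydrogen-oxygen bond breaks, a carbon-carbon single bond becomes a double bond, a carbon-oxygen single bond becomes a double bond and a carbon-oxygen double bond becomes a single bond; the steps of its class, steps that start from one molecule, taken from two public data sets and computed anew, all share this pattern of bonds between the same elements. Membership goes by the changing bonds and by which of them share an atom, not by what else the molecule bears; the largest member has 10 non-hydrogen atoms.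

Now put the labels on those bonds. The acid group holds H5 on its hydroxyl oxygen O5, and its other oxygen is double-bonded to C7. The ketone oxygen O1 stands on C8 with a double bond and bears no hydrogen. C4 bears no hydrogen either: its four bonds go to the two methyl carbons, to C7 and to C8. One molecule enters the step and two leave it. O5-H5 breaks and O1-H5 forms, so H5 leaves the acid group and ends on the ketone oxygen. C4-C7 breaks, and this is the bond that joins the acid carbon to the rest of the molecule. C7-O5 rises to a double bond, C4-C8 rises to a double bond, and C8-O1 drops to a single bond. At the saddle point the reacting atoms form a ring of six atoms. The products are carbon dioxide `O=[C:7]=[O:5]`, whose C7 now bears two double bonds to oxygen, and the enol `C=C[C:8]([OH:1])=[C:4](C)C`, whose C8 now bears a hydroxyl group and a double bond to C4.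

Both barriers count from the minimum at the reactant end of the path, at B3LYP-D3(BJ)/def2-SVP, with geometries and harmonic frequencies of that level, as an ideal gas at 298.15 K and 1 atm; in this class one molecule passes through the saddle point. From electronic to Gibbs free energy a barrier adds three changes: zero-point energy, thermal enthalpy, and entropy times minus the temperature. For this step the calculation gives 18.6 kcal/mol in electronic energy and 17.5 kcal/mol in free energy: its correction is -1.1 kcal/mol. 31 steps counted for the class: a median correction of -3.6 kcal/mol, four in five between -4.3 kcal/mol and -1.4 kcal/mol; this step's correction lies over that range. With only the electronic barrier of a further step in hand: take off 3.6 kcal/mol, keep 2.2 kcal/mol as margin; at least four of five counted steps lay inside. 18.6 kcal/mol less 3.6 kcal/mol leaves 15.0 kcal/mol; computed: 17.5 kcal/mol; the gap, 2.5 kcal/mol, lies outside the margin.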